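The forecaster could see the two drawn structures, the bonds that change, the boat shape asked for, the level of theory and the medium. It could see no energy, no length and no bond order from the calculation.

What do the structures show? The reactant `[CH2:3]=[CH:5][CH2:7][O:6][c:8]1cc[c:10](C(C)=O)[cH:2][cH:4]1` carries an allyl group on the ether oxygen O6 and an acetyl group on C10, across the ring from C8. In the product `[CH2:7]=[CH:5][CH2:3][C@H:4]1[CH:2]=[C:10](C(C)=O)C=C[C:8]1=[O:6]` the allyl group stands on the ring carbon C4, next to C8. O6-C7 breaks and C4-C3 forms. The six atoms O6, C7, C5, C3, C4 and C8 make up the ring of reacting atoms, in a boat.

How high should the barrier be? The forecaster reasoned that the six-membered ring of the reactant gives up its special stability on the way to the dienone, and it thought that this cost would decide the barrier. It expected the boat to cost extra over the chair arrangement. The forecaster thought that the acetyl group would steady negative charge building up on O6, and that this would take a little off the barrier.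

Where should the transition state lie, and how long should the two bonds be? The forecaster argued that the acetyl group would let the breaking of the carbon-oxygen bond run ahead of the making of the carbon-carbon bond. It expected an energetically unfavourable step, so the carbon-oxygen bond should be somewhat past its midpoint. The forming carbon-carbon bond should still be long, and the forecaster concluded that the transition state would be central. Its guess for the forming bond would be the longer of the two lengths.

What does the saddle point look like? The calculation gives C4-C3 at 2.28 Å and O6-C7 at 2.22 Å at the transition state, with a single imaginary frequency of 333i cm-1. For comparison, the ether bond starts as O6-C7 at 1.42 Å at the reactant end of the path, and the new bond ends as C4-C3 at 1.57 Å at the product end of the path.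

How far has each bond changed? A word on the measures: the bond orders are of Wiberg's kind, in the IAO basis and the charges are IAO charges, at B3LYP-D3(BJ)/def2-SVP. The calculation gives a C4-C3 bond order of 0.34 at the transition state and an O6-C7 bond order of 0.23. In terms of progress, C4-C3 has covered 36% of the way to its product bond order, while O6-C7 has covered 75% of the way to its product bond order. On the sequence, along the path C4-C3 lags behind O6-C7, and the path has a single stage. On the average, the two forming and breaking bonds have made 55% of their change in bond order on average at the transition state.

What happens to the charge on the oxygen? The calculation finds a charge of -0.32 e on O6 at the reactant end of the path and a charge of -0.45 e on O6 at the transition state.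

How high is the climb? The convention comes before the numbers: barriers are counted from the minimum at the reactant end of the path; unless something else is named they are given in electronic energy, in the gas phase, at ωB97M-V/def2-TZVP//B3LYP-D3(BJ)/def2-SVP. The calculation gives a barrier of 44.8 kcal/mol in electronic energy above the minimum at the reactant end of the path at ωB97M-V/def2-TZVP//B3LYP-D3(BJ)/def2-SVP in the gas phase. Across the dienone side it finds a reaction energy of 11.0 kcal/mol in electronic energy between the minima at the two ends of the path at ωB97M-V/def2-TZVP//B3LYP-D3(BJ)/def2-SVP in the gas phase. The functionals can be set side by side: the same saddle point gives a barrier in electronic energy above the minimum at the reactant end of the path in the gas phase of 37.8 kcal/mol at B3LYP-D3(BJ)/def2-SVP, 48.3 kcal/mol at M06-2X/def2-SVP, 46.2 kcal/mol at M06-2X/def2-TZVP, 39.9 kcal/mol at PBE0-D3(BJ)/def2-TZVP and 44.8 kcal/mol at ωB97M-V/def2-TZVP.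

Now the guesses, one by one. On the forming bond: the blind forecast of 2.30 Å for C4-C3 at the transition state came out 0.02 Å too long, which counts as a hit. On the breaking bond: the forecast of 2.00 Å for O6-C7 came out 0.22 Å too short. On the place of the saddle point along the path: the blind forecast that the transition state would be central holds: the saddle point is central. On the energy: the blind forecast of 37.0 kcal/mol for the barrier in electronic energy above the minimum at the reactant end of the path at ωB97M-V/def2-TZVP//B3LYP-D3(BJ)/def2-SVP in the gas phase came out 7.8 kcal/mol too low.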